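Which groups sit at the atoms that react? The left side holds two molecules. In `N#CC[C:7](CC#N)=[S+:1][O-:6]`, C7 carries two cyanomethyl groups and a double bond to S1; S1 bears a formal positive charge and is bonded to O6, which bears a formal negative charge. In `c1coc([C:8]#[CH:9])n1`, C8 and C9 share a triple bond. C8 carries an oxazole ring, attached through the ring carbon that stands between the ring oxygen and the ring nitrogen, and C9 carries one hydrogen.

What stands on the right side? It holds one molecule, `N#CC[C:7]1(CC#N)[S:1][O:6][C:8](c2ncco2)=[CH:9]1`.

The step drawn here, read from left to right, is a 1,3-dipolar cycloaddition of a sulfine (a thiocarbonyl oxide) to an alkyne.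

Which bonds are new? Two bonds are new on the product side. C7-C9 forms, joining C7 to the alkyne carbon that carries the hydrogen, and O6-C8 forms, joining O6 to the alkyne carbon that carries the oxazole ring. No bond breaks as drawn.

What becomes of the multiple bonds? The C7-S1 double bond drops to a single bond. The triple bond C9-C8 is a double bond on the product side.

What ring results? A ring of five atoms closes, running S1, O6, C8, C9, C7 and back to S1.

What is left at S1 and C7? The formal charges on S1 and O6 are absent from the product, and S1 has two single bonds. C7 has four single bonds.

The geometries come from B3LYP-D3(BJ)/def2-SVP and stay the same at both levels; electronic energies in the gas phase are used throughout; each reaction energy is taken between the separate, relaxed molecules of the two sides. At B3LYP/def2-SVP this step's reaction energy is -59.2 kcal/mol; at B3LYP-D3(BJ)/def2-SVP it is -66.7 kcal/mol; the shift is -7.5 kcal/mol. Within the class, over 679 counted steps, shifts run from -10.6 kcal/mol to -6.5 kcal/mol in eight cases of ten, with a median of -8.7 kcal/mol; this step, one of those counted, lies inside that span. For a further step of this class, take 8.7 kcal/mol off its reaction energy at B3LYP/def2-SVP to estimate the one at B3LYP-D3(BJ)/def2-SVP, usually to within 2.2 kcal/mol (how far that span reaches from its median); the margin is on the shift between the two levels alone, not on how accurate either level is. On this step: -59.2 kcal/mol less 8.7 kcal/mol gives -67.9 kcal/mol; at B3LYP-D3(BJ)/def2-SVP the calculation gives -66.7 kcal/mol, a gap of 1.2 kcal/mol, inside the margin.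

How often such an estimate holds was counted on some computed cases of the class; for further cases it may hold less often.

Oxidised sulfur needs a larger basis than def2-SVP. On the same geometries the more reliable ωB97M-V/def2-TZVP gives this step a reaction energy of -56.3 kcal/mol.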